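Notes on one saddle point and its many barriers. The drawing comes first: `N#CC[N:5]=[N+:2]=[N-:6].COC(=O)CC[C:3]#[CH:7]>>COC(=O)CC[c:3]1[n:6][n:2][n:5](CC#N)[cH:7]1`. N5 carries a methylene group, and that methylene carries the cyano group. C3 is the inner alkyne carbon and bears a two-carbon chain ending in the methyl ester group, while C7 is the terminal alkyne carbon and bears one hydrogen. N5-C7 forms and N6-C3 forms, so a ring closes through N2. The product `COC(=O)CCc1cn(CC#N)nn1` holds a five-membered ring.

The step drawn here, read from left to right, is a 1,3-dipolar cycloaddition of an azide to an alkyne.

How high is the barrier of this step? Which kind of energy does a quoted number belong to, and from which zero is it counted? How far apart do the choices land?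

The reference point for these notes: the level is ωB97M-V/def2-TZVP//B3LYP-D3(BJ)/def2-SVP in the gas phase, the energies are given in electronic energy and a barrier is counted from the separated molecules, unless something else is named. The calculation gives an 18.3 kcal/mol barrier at ωB97M-V/def2-TZVP//B3LYP-D3(BJ)/def2-SVP in the gas phase, in electronic energy, above the separated molecules.

Zero-point energy is the next kind to bring in, and with it the step has a 19.6 kcal/mol barrier at ωB97M-V/def2-TZVP//B3LYP-D3(BJ)/def2-SVP in the gas phase, in electronic energy with zero-point energy, above the separated molecules. The enthalpy of activation is the enthalpy difference between the transition state and the starting point, with zero-point energy, thermal energy and the pressure-volume term included beside the electronic energy. Computed this way, the step has a 19.0 kcal/mol barrier at ωB97M-V/def2-TZVP//B3LYP-D3(BJ)/def2-SVP in the gas phase, in enthalpy, above the separated molecules.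

Free energy comes next, with harmonic modes throughout, and here the step faces a 32.9 kcal/mol barrier at ωB97M-V/def2-TZVP//B3LYP-D3(BJ)/def2-SVP in the gas phase, in free energy (harmonic, 1 atm), above the separated molecules. The treatment of the low modes is the next choice, and it brings a 33.6 kcal/mol barrier at ωB97M-V/def2-TZVP//B3LYP-D3(BJ)/def2-SVP in the gas phase, in free energy (low modes after Grimme, 1 atm), above the separated molecules. Now the standard state. Harmonic modes give a 31.0 kcal/mol barrier at ωB97M-V/def2-TZVP//B3LYP-D3(BJ)/def2-SVP in the gas phase, in free energy (harmonic, 1 M), above the separated molecules, and the low-mode treatment gives a 31.7 kcal/mol barrier at ωB97M-V/def2-TZVP//B3LYP-D3(BJ)/def2-SVP in the gas phase, in free energy (low modes after Grimme, 1 M), above the separated molecules.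

All of these count from the separated molecules. What happens if the count begins at the complex of the two partners, the minimum at the reactant end of the path? Counted there, the saddle point stands at a 22.3 kcal/mol barrier at ωB97M-V/def2-TZVP//B3LYP-D3(BJ)/def2-SVP in the gas phase, in electronic energy, above the complex of the two partners. In free energy the same complex gives a 26.4 kcal/mol barrier at ωB97M-V/def2-TZVP//B3LYP-D3(BJ)/def2-SVP in the gas phase, in free energy (harmonic, 1 M), above the complex of the two partners.

The gap between the two zeros has a number of its own: counted from the complex of the two partners the barrier in electronic energy at B3LYP-D3(BJ)/def2-SVP in the gas phase is 6.0 kcal/mol higher than counted from the separated molecules. The depth of the complex is no sharp number here: in a double-zeta basis close partners borrow each other's basis functions, and that lowers both the complex and the transition state by a few kcal/mol against the separated molecules.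

Where does the step lead? The path has a -70.5 kcal/mol reaction energy at B3LYP-D3(BJ)/def2-SVP in the gas phase, in electronic energy, between the minima at the two ends of the path. The step has a -71.2 kcal/mol reaction energy at ωB97M-V/def2-TZVP//B3LYP-D3(BJ)/def2-SVP in the gas phase, in electronic energy, between the minima at the two ends of the path.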